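The bonds to make in `C[CH:9]=[C:1]=O.CC(C)[C:3](C)=[C:6]=O>>CC(C)[C@:3]1(C)[C:1](=O)[C@@H:9](C)[C:6]1=O` are C9-C6 and C1-C3, and no bond has to break outright: C9-C1 and C3-C6 each drop from a double bond to a single bond. Reading this as a synthetic chemist, I see two ketenes joining head to tail.

One partner, `C[CH:9]=[C:1]=O`, is methylketene: C9 carries a methyl group and a hydrogen, and C1 is the ketene carbon, double-bonded to C9 and to its oxygen. The other partner, `C[C:3](=[C:6]=O)C(C)C`, is a ketene as well: C3 carries a methyl group and an isopropyl group, and C6 is the ketene carbon, double-bonded to C3 and to its oxygen. Each molecule therefore brings one carbon with substituents and one carbon with an oxygen on it. Each new bond pairs one of each kind: C9, the substituted end of methylketene, bonds to C6, the carbonyl end of its partner, and C3, the substituted end of that partner, bonds to C1. Neither new bond joins two carbonyl carbons or two substituted carbons.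

Going round the product `CC(C)[C@:3]1(C)[C:1](=O)[C@@H:9](C)[C:6]1=O`, the ring runs C3, C1, C9, C6 and back to C3, a ring of four carbons. C1 and C6 are now ketone carbons standing opposite each other across the ring, each with one double bond to oxygen and two single bonds to ring carbons. C9 starts with a double bond to C1 and ends with single bonds to C1 and C6, keeping its methyl group and hydrogen. C3 starts with a double bond to C6 and ends with single bonds to C6 and C1, which makes it a quaternary carbon bearing a methyl group and an isopropyl group. Both C3 and C9 are stereocentres as drawn. No atom leaves and no hydrogen moves: the product holds every atom of both ketenes.

How high is the barrier to this one step?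

Energies are electronic, at B3LYP-D3(BJ)/def2-SVP; the barrier is counted from the complex of the two partners; each number in a solvent rests on single points at the gas-phase geometries and is set against the gas phase; 0.5 kcal/mol or less counts as about the same. The calculation finds a barrier of 23.2 kcal/mol in the gas phase. Acetonitrile lowers the barrier by 7.5 kcal/mol in the conductor-like model and lowers it by 7.6 kcal/mol in SMD. Toluene lowers the barrier by 3.9 kcal/mol in the conductor-like model and lowers it by 3.5 kcal/mol in SMD. In the conductor-like model the barrier comes out 3.6 kcal/mol lower in acetonitrile than in toluene. Charges are IAO charges. The labelled atoms are C1, C3, C6 and C9, the ring carbons of the drawn product; C9-C6 and C1-C3 are the new bonds at them, and C9-C1 and C3-C6 each drop to a single bond. The labelled atoms bear 0.21 e less charge, whatever its sign, at the transition state than at the reactant end of the path. In every 100 steps computed alike whose labelled atoms bear over 0.10 e less charge, signs aside, at the transition state, acetonitrile in the conductor-like model lowers the barrier in 31, raises it in 33 and leaves it about the same in 36: this step belongs to the 31 with the lower barrier; in SMD acetonitrile lowers this step's barrier.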